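`C[C:3](C)=[S+:8][O-:9].FC(F)(F)[C:1]#[C:7]C(F)(F)F>>C[C:3]1(C)[S:8][O:9][C:7](C(F)(F)F)=[C:1]1C(F)(F)F`

`C1CC1[C:3](C1CC1)=[S+:8][O-:9].FC(F)(F)[C:1]#[C:7]C(F)(F)F>>FC(F)(F)[C:1]1=[C:7](C(F)(F)F)[O:9][S:8][C:3]1(C1CC1)C1CC1`

The two reactions drawn here belong to one class: read from left to right, each is a 1,3-dipolar cycloaddition of a sulfine (a thiocarbonyl oxide) to an alkyne.

The two structures differ in one place: the two methyl groups on C3 of the methyl member are two cyclopropyl groups in the cyclopropyl member. Each of these groups is bonded directly to C3, an atom on which a new bond forms. Their own atoms stay outside the bond changes, and the three-membered rings of the cyclopropyl groups are drawn intact on both sides of the arrow.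

In both members the sulfine presents a three-atom unit. C3 is double-bonded to S8, which carries a formal positive charge, and S8 is bonded to O9, which carries a formal negative charge. The alkyne is the same molecule in both members: C1 and C7 are joined by a triple bond, and each of them bears a trifluoromethyl group.

Two bonds form in each reaction, C3-C1 and O9-C7, and none breaks as drawn. C3-S8 drops to a single bond, C1-C7 is a double bond in the product, and the formal charges are gone.

Each product has a ring of five atoms, C3, S8, O9, C7 and C1, with sulfur and oxygen adjacent. The double bond of this ring lies between the two carbons bearing the trifluoromethyl groups, and C3 keeps the two methyl groups in the methyl member and the two cyclopropyl groups in the cyclopropyl member.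

One set of geometries, from B3LYP-D3(BJ)/def2-SVP, serves both kinds of energy, and the harmonic frequencies come from there too; at 1.0 kcal/mol or less a gap counts as too close to call; the barriers are told at B3LYP-D3(BJ)/def2-SVP, in the gas phase, all of them; the two barriers have one kind of zero: the separated molecules; for the free energies every molecule counts as an ideal gas at 1 atm and 298.15 K; from two separated molecules a barrier in free energy also counts the free motion that is lost when the two move as one at the saddle point, which the electronic energy leaves out.

The barriers in electronic energy are 4.7 kcal/mol for the methyl member and 3.2 kcal/mol for the cyclopropyl member; between the two lies a gap of 1.5 kcal/mol, the cyclopropyl member being the lower.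

In free energy one finds a barrier of 19.3 kcal/mol for the methyl member and of 17.3 kcal/mol for the cyclopropyl member; the cyclopropyl member's is the lower by 2.0 kcal/mol.

The methyl member's barrier moves by +14.6 kcal/mol from electronic energy to free energy, the cyclopropyl member's by +14.1 kcal/mol; the cyclopropyl member's barrier less the methyl member's makes a gap of -1.5 kcal/mol before the change and of -2.0 kcal/mol after, a move of 0.5 kcal/mol.

Taking the counted pairs of the class together, 562 pairs of 457 reactions, 13.5 kcal/mol is the median size of a barrier's move and 0.4 kcal/mol that of a gap's; eight of ten gaps move by 0.7 kcal/mol or less; the order that is called in electronic energy, in 276 pairs, stands in free energy in 221, is turned round in none and is too close to call in 55; the count holds this pair too.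

As for a further pair of this class, the gap in free energy is estimated as the gap in electronic energy, plus or minus 0.7 kcal/mol in eight cases of ten; a single barrier is another matter: its median move, 13.5 kcal/mol, is at least twice the gap's, 0.4 kcal/mol; the 0.7 kcal/mol comes from the spread of the gaps' moves and holds nothing of the error of the harmonic treatment.

Worked on this pair: a move of 0.5 kcal/mol, within the 0.7 kcal/mol that eight of ten keep; the pair's order holds: the cyclopropyl member has the lower barrier in electronic energy and in free energy.

How often such an estimate holds was counted on some computed cases of the class; for further cases it may hold less often.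

The def2-SVP basis is too small for the bonds of oxidised sulfur. B3LYP-D3(BJ)/def2-SVP puts the electronic barriers too low: on the same geometries ωB97M-V/def2-TZVP gives 14.7 kcal/mol for the methyl member and 13.0 kcal/mol for the cyclopropyl member.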